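`[CH:5]#[N+:1][NH-:3].Fc1cccc([C:7]#[CH:9])c1`

The forecaster pictured a linear dipole with C5 and N3 as its two ends on seeing the step we now write on the board, `[CH:5]#[N+:1][NH-:3].Fc1cccc([C:7]#[CH:9])c1>>Fc1cccc(-[c:7]2[cH:5][n:1][nH:3][cH:9]2)c1`. The step drawn here, read from left to right, is a 1,3-dipolar cycloaddition of a nitrile imine to an alkyne. Partner A is `[CH:5]#[N+:1][NH-:3]`, which bears N1, N3 and C5, and partner B is `[CH:9]#[C:7]c1cccc(F)c1`, which bears C7 and C9.

Let us read the drawing slowly. C5-C7 forms, N3-C9 forms, and the product carries a ring of five atoms: C5, N1, N3, C9 and C7. The fluorinated benzene ring stands on C7, and N3 keeps its hydrogen. C5 and C9 each keep theirs as well.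

We stay for a while with what somebody would make of this without a computer. The forecaster expected C5 to be the more nucleophilic end of the dipole. It reasoned that C5 would carry the largest coefficient of the filled frontier orbital. It judged N3 to be the softer and less committed end. So C5-C7 should be the more advanced bond at the saddle point, and N3-C9 should be the longer contact. Both contacts should be long at this saddle point. The forecaster reasoned that the exothermic ring closure would place the transition state early.

Then comes the height of the barrier. The forecaster judged C7 to be the less electrophilic alkyne carbon, and it reasoned that the aryl group would spread charge there only modestly. This orientation should then be the less favoured one, with a barrier somewhat above that of the alternative. A very reactive dipole with a small frontier gap to the alkyne should offset part of that. The forecaster reasoned that the entropic cost of organizing two fragments would come on top of the electronic barrier. The forecaster guessed a value for the barrier and one for each contact.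

Now we clear a corner of the board and turn to the calculation. Its saddle point has a single imaginary frequency of 402i cm-1, and the path has a single stage. What are the two contacts there? The optimised structure has C5-C7 at 2.35 Å at the transition state. The forecast of 2.25 Å for C5-C7 was 0.10 Å too short, which counts as a hit. Turning to the nitrogen end, we find N3-C9 at 2.36 Å. The forecast of 2.35 Å for N3-C9 was 0.01 Å too short, which counts as a hit. For scale we write beside them C5-C7 at 1.43 Å at the product end of the path and N3-C9 at 1.36 Å. We look at the motion next: C5-C7 makes up 62% of the stretching of the two forming bonds in the imaginary mode, and N3-C9 makes up 38% of the stretching of the two forming bonds in the imaginary mode.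

We need one convention for the next question: charges are IAO charges and bond orders are Wiberg bond orders in the IAO basis, at B3LYP-D3(BJ)/def2-SVP. How far have the bonds come? The saddle point carries a C5-C7 bond order of 0.22 at the transition state and an N3-C9 bond order of 0.22. The two forming bonds have made 17% of their change in bond order on average, and at the transition state, C5-C7 and N3-C9 are about equally far along. We also note a synchronicity of 0.99 at the transition state. Inside the partners we read an N1-N3 bond order of 1.49 at the transition state, a C5-N1 bond order of 2.15 and a C7-C9 bond order of 2.58. The blind forecast that the transition state would be early holds: the saddle point is early.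

Which frontier pairing sits closer? The gap from the HOMO of partner A to the LUMO of partner B at B3LYP-D3(BJ)/def2-SVP, 5.2 eV, is smaller than the gap from the HOMO of partner B to the LUMO of partner A at B3LYP-D3(BJ)/def2-SVP, 6.1 eV. And which way has charge moved at the saddle point? Partner A has given up 0.06 e of charge at the transition state, and partner B has taken up 0.06 e of charge at the transition state.

Now we come to the energies. For these, unless the sentence names something else, read every energy as free energy (low modes after Grimme, 1 atm) at ωB97M-V/def2-TZVP on geometries from B3LYP-D3(BJ)/def2-SVP in the gas phase and every barrier as measured from the complex of the two partners. Bringing each partner to its saddle-point geometry has a price, and the electronic distortion energy of partner A at B3LYP-D3(BJ)/def2-SVP in the gas phase, 10.5 kcal/mol, is larger than that of partner B, 6.9 kcal/mol. Set against this price we write an electronic interaction energy of -10.6 kcal/mol between the two distorted partners at the transition state at B3LYP-D3(BJ)/def2-SVP in the gas phase. Still in electronic energy, we have a barrier that comes to 6.9 kcal/mol above the separated molecules, in electronic energy at B3LYP-D3(BJ)/def2-SVP in the gas phase. Across the whole step we have a reaction energy that comes to -98.1 kcal/mol between the minima at the two ends of the path, in free energy (low modes after Grimme, 1 atm) at ωB97M-V/def2-TZVP//B3LYP-D3(BJ)/def2-SVP in the gas phase. That leaves the number we came for, a barrier that comes to 15.1 kcal/mol above the complex of the two partners, in free energy (low modes after Grimme, 1 atm) at ωB97M-V/def2-TZVP//B3LYP-D3(BJ)/def2-SVP in the gas phase. The blind forecast of 17.0 kcal/mol for the barrier in free energy (low modes after Grimme, 1 atm) above the complex of the two partners at ωB97M-V/def2-TZVP//B3LYP-D3(BJ)/def2-SVP in the gas phase was 1.9 kcal/mol too high, which counts as a hit.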